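`Cl[C:3]1=[C:5](Cl)[C:7](=[O:9])[C:8](=[O:10])[O:2]1>>[O+:10]#[C-:8].Cl[C:3](=[O:2])[C:5](Cl)=[C:7]=[O:9]`

`Fc1ccc([C:3]2=[C:5](Cl)[C:7](=[O:9])[C:8](=[O:10])[O:2]2)cc1>>[O+:10]#[C-:8].Fc1ccc([C:3](=[O:2])[C:5](Cl)=[C:7]=[O:9])cc1`

The two reactions drawn here belong to one class: read from left to right, each is a loss of carbon monoxide from a furan-2,3-dione to an alpha-oxoketene.

The chloro member carries a chlorine atom on C3, and the 4-fluorophenyl member carries a 4-fluorophenyl group on that same atom; this is the single change between the two structures. Each reactant is a five-membered ring of four carbons and one oxygen. Going round that ring in both members, O2 is joined to C3, C3 to C5 by a double bond, C5 to C7, C7 to C8, and C8 back to O2. C7 bears O9 as a carbonyl group, C8 bears O10 as a carbonyl group, and C5 bears a chlorine atom in both members. Two bonds break in each reaction, O2-C8 and C8-C7, and no new bond forms. The ring opens, and C8 and O10 leave as carbon monoxide. In the open chain, O2-C3 rises to a double bond, C5-C3 drops to a single bond, and C7-C5 rises to a double bond; in the carbon monoxide, C8-O10 rises to a triple bond. The changed group stands on C3, which is an end of neither breaking bond: C3 is directly bonded to O2, an end of O2-C8. The second product of each member is an alpha-oxoketene, with a ketene unit of C5, C7 and O9, and with C3 as a carbonyl carbon bound to O2. That carbon bears the chlorine atom in the chloro member and the 4-fluorophenyl group in the 4-fluorophenyl member.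

One set of geometries, from the gas phase, serves both media; the zero of both barriers is the reactant at its lowest located minimum; which barrier is the lower is said only for gaps over 1.0 kcal/mol; the kind of energy and the level stay the same throughout: electronic energy, at B3LYP-D3(BJ)/def2-SVP.

The chloro member comes to a barrier of 21.6 kcal/mol in the gas phase, the 4-fluorophenyl member to one of 35.4 kcal/mol; the gap is 13.8 kcal/mol, and the lower barrier is the chloro member's.

The chloro member's barrier stands at 22.5 kcal/mol and the 4-fluorophenyl member's at 37.0 kcal/mol in a conductor-like polarizable continuum model of toluene: the chloro member has the lower one, by 14.5 kcal/mol.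

Between the gas phase and the conductor-like model of toluene the two barriers move by +0.9 kcal/mol (the chloro member) and +1.6 kcal/mol (the 4-fluorophenyl member); the gap, the 4-fluorophenyl member's barrier less the chloro member's, goes from +13.8 kcal/mol to +14.5 kcal/mol: a move of 0.7 kcal/mol.

With 345 pairs of 238 reactions of this class counted, barriers move by 1.6 kcal/mol in the median, gaps by 0.2 kcal/mol, each taken without its sign; in eight of ten pairs the gap moves by 0.5 kcal/mol at most; among the 196 pairs with a called gap in the gas phase the order is the same in the conductor-like model of toluene for 185, the other way round for none and too close to call for 11; this pair is among those counted.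

As for a further pair of this class, carry the gap over from the gas phase to the conductor-like model of toluene unchanged and allow 0.5 kcal/mol, which covers eight cases of ten; the barriers themselves move at least twice as far: 1.6 kcal/mol in the median against 0.2 kcal/mol; these numbers leave aside how near the continuum model comes to the truth.

This pair's gap moves by 0.7 kcal/mol, beyond the 0.5 kcal/mol that eight of ten keep; the order of the two holds, with the chloro member the lower in the gas phase as in the conductor-like model of toluene.

How often such an estimate holds was counted on some computed cases of the class; for further cases it may hold less often.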